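Question: which bonds change in the step `C=[C:4](N)[C:9](C)(C)[C-:2]=[NH2+:8]>>C=[C:4](N)[C:2]([NH2:8])=[C:9](C)C`, and how far is its barrier corrected? As drawn, C4 bears an amino group and a methylene end, C9 bears two methyl groups and stands between C4 and C2, and C2 is bonded only to C9 and N8, with a double bond to N8, which bears two hydrogens. A carbon-carbon bond forms, a carbon-carbon bond breaks, a carbon-carbon single bond becomes a double bond and a carbon-nitrogen double bond becomes a single bond: this pattern the step shares with the other members of its class, steps that start from one molecule, all from a public data set, all recomputed at one level. In the steps of one class the same bonds change and the same ones share an atom; the members have at most 9 non-hydrogen atoms. The reactant `C=[C:4](N)[C:9](C)(C)[C-:2]=[NH2+:8]` is neutral overall, and its two formal charges sit on neighbouring atoms: the negative one on C2, the positive one on N8. C9 is a quaternary carbon, and C4 is the inner carbon of an alkene. The aminovinyl unit built on C4 changes its point of attachment: C4-C9 breaks and C2-C4 forms in the same step. C2-N8 drops to a single bond, and C2-C9 rises to a double bond. At the saddle point, C2, C4 and C9 form a three-membered ring, and N8 lies outside it. The product `C=[C:4](N)[C:2]([NH2:8])=[C:9](C)C` is a neutral diene with formal charges on none of its atoms. What is new in it is the bond between C2 and C4, which places two amino groups on adjacent carbons, and the double bond between C2 and C9, which makes C9 an alkene carbon bearing the two methyl groups. N8 is now a neutral amino group on C2. The two barriers told here count from the minimum at the reactant end of the path; in this class one molecule passes through the saddle point; all at B3LYP-D3(BJ)/def2-SVP, geometries and harmonic frequencies too, as an ideal gas at 298.15 K and 1 atm. The Gibbs free energy of activation is the electronic barrier plus the changes in zero-point energy and thermal enthalpy, plus the entropy term, which is minus the temperature times the change in entropy. In electronic energy the barrier is 34.1 kcal/mol, in free energy 32.3 kcal/mol: this step's correction comes to -1.8 kcal/mol. 114 steps of the class are counted: their median correction is -1.3 kcal/mol, and four of five run from -2.2 kcal/mol to -0.5 kcal/mol; this step's correction lies inside that range. With only the electronic barrier of a further step in hand: take off 1.3 kcal/mol, keep 0.9 kcal/mol as margin; at least four of five counted steps lay inside. On this step the rule predicts 32.8 kcal/mol, the calculation finds 32.3 kcal/mol, 0.5 kcal/mol away, inside the margin.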